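`C[N-:5][N+:6]#[C:9]C(F)(F)F.C[C:2](CC(F)(F)F)=[O:7]`

The ring in which the bonds change has five atoms, N5, N6, C9, O7 and C2, and the reaction as drawn shows where each comes from: `C[N-:5][N+:6]#[C:9]C(F)(F)F.C[C:2](CC(F)(F)F)=[O:7]>>C[N:5]1[N:6]=[C:9](C(F)(F)F)[O:7][C@@:2]1(C)CC(F)(F)F`. The step drawn here, read from left to right, is a 1,3-dipolar cycloaddition of a nitrile imine to a carbonyl group. In `C[N-:5][N+:6]#[C:9]C(F)(F)F`, N5 carries a methyl group and a negative formal charge, while N6 carries the positive charge and is joined by a triple bond to C9, which bears a trifluoromethyl group. In `C[C:2](=[O:7])CC(F)(F)F`, the carbonyl carbon C2 holds a methyl group and a trifluoroethyl group, and O7 is doubly bonded to it.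

Two bonds form, C9-O7 and N5-C2, and they close the ring of `C[N:5]1[N:6]=[C:9](C(F)(F)F)[O:7][C@@:2]1(C)CC(F)(F)F`. O7-C2 drops to a single bond. C9-N6, drawn triple in the reactant, is drawn double in the product. N5 is bonded there to N6, to C2 and to its methyl carbon, and C2 has four different neighbours: O7, N5, the methyl group and the trifluoroethyl group.

How high does the saddle point between these two ends stand? From which starting point is that height counted, and what becomes of the number when another level of theory is applied to the same structures?

One convention holds from here on: what follows is electronic energy at ωB97M-V/def2-TZVP on geometries from B3LYP-D3(BJ)/def2-SVP in the gas phase, with each barrier counted from the separated molecules, wherever nothing else is named. The calculation gives a barrier of 8.4 kcal/mol above the separated molecules, in electronic energy at ωB97M-V/def2-TZVP//B3LYP-D3(BJ)/def2-SVP in the gas phase.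

That count starts from the separated molecules. The two partners also form a complex, a minimum at the reactant end of the path, and this minimum is a second starting point. Measured from this complex, the same saddle point has a barrier of 13.8 kcal/mol above the complex of the two partners, in electronic energy at ωB97M-V/def2-TZVP//B3LYP-D3(BJ)/def2-SVP in the gas phase.

How far apart do the two zeros lie? Counted from the complex of the two partners the barrier in electronic energy at B3LYP-D3(BJ)/def2-SVP in the gas phase is 8.8 kcal/mol higher than counted from the separated molecules. Keep basis-set superposition in mind: with a double-zeta basis, partners that sit close use each other's basis functions, so the complex and the saddle point both come out a few kcal/mol too low relative to the separated molecules.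

Next comes the level of theory. The structures stay fixed here: the saddle point and the minima keep their optimised geometries, and only the method that evaluates the energy on them is exchanged. One set of structures, the saddle point and the minima on both sides as optimised at B3LYP-D3(BJ)/def2-SVP, gives a barrier in electronic energy above the separated molecules in the gas phase of 3.1 kcal/mol at B3LYP-D3(BJ)/def2-SVP, 10.3 kcal/mol at B3LYP/6-31G(d), 8.8 kcal/mol at PBE0-D3(BJ)/def2-TZVP, 12.0 kcal/mol at ωB97X-D/def2-TZVP and 8.4 kcal/mol at ωB97M-V/def2-TZVP.

Each of these barriers can also be read against the level that produced the geometries. Taking the levels in turn, set against B3LYP-D3(BJ)/def2-SVP, B3LYP/6-31G(d)//B3LYP-D3(BJ)/def2-SVP raises the barrier, counted from the separated molecules, by 7.2 kcal/mol; both barriers are in electronic energy in the gas phase. Next in the series, set against B3LYP-D3(BJ)/def2-SVP, PBE0-D3(BJ)/def2-TZVP//B3LYP-D3(BJ)/def2-SVP raises the barrier, counted from the separated molecules, by 5.7 kcal/mol; both barriers are in electronic energy in the gas phase. In the third comparison, set against B3LYP-D3(BJ)/def2-SVP, ωB97X-D/def2-TZVP//B3LYP-D3(BJ)/def2-SVP raises the barrier, counted from the separated molecules, by 8.9 kcal/mol; both barriers are in electronic energy in the gas phase.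

What remains is where the step leads, to the closed ring of the product. The path has a -42.4 kcal/mol reaction energy between the minima at the two ends of the path, in electronic energy at B3LYP-D3(BJ)/def2-SVP in the gas phase. The same path shows a -50.3 kcal/mol reaction energy between the minima at the two ends of the path, in electronic energy at ωB97M-V/def2-TZVP//B3LYP-D3(BJ)/def2-SVP in the gas phase.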